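`CSc1nc([CH:8]=[O:6])co1.[FeH2:4]<-1<-2(<-[C-]#[O+])<-[P:7](CC[NH:5]1CC[P:3]2(C(C)C)C(C)C)(C(C)C)C(C)C`

Start with the organic partner, an oxazole aldehyde: its five-membered ring holds one oxygen and one nitrogen, a methylthio group sits on the ring carbon between them, and the aldehyde carbon C8, bonded to O6, sits on the ring carbon beside the nitrogen. Here it is with its iron hydride partner: `CSc1nc([CH:8]=[O:6])co1.[FeH2:4]<-1<-2(<-[C-]#[O+])<-[P:7](CC[NH:5]1CC[P:3]2(C(C)C)C(C)C)(C(C)C)C(C)C>>CSc1nc([CH2:8][O-:6])co1.[FeH+:4]<-1<-2(<-[P:7](C(C)C)(CC[NH:5]1CC[P:3]2(C(C)C)C(C)C)C(C)C)<-[C-]#[O+]`. Where does the aldehyde sit at the outset? The two drawn molecules make up one complex at the start. OrbMol v2 (a neural network potential) yielded both geometries and energies. Now, what sits on the metal? At the start Fe4 carries carbon monoxide and an amine pincer with two diisopropylphosphino arms. Each phosphorus, P3 and P7, links to N5 through a two-carbon chain, and each chain forms a five-membered ring with Fe4. Fe4 also holds the hydrogens H4a and H4b. How do you read the links to the metal? In the drawing an arrow marks a bond for which the ligand gives both electrons. Which atoms move? As drawn, C8-H4a forms while Fe4-H4a breaks. As drawn, the step is a hydride transfer from iron to a carbonyl carbon, which gives an ion pair. Look at the end of the drawing: C8 holds the former H4a and O6, O6 carries the negative charge, Fe4 carries the positive one, and the oxazole ring and its methylthio group stay untouched. The drawing leaves you three questions. Does H4a part from Fe4 entirely, where does H5 go, and what does the crossing cost? Take the geometry first. No bond lengths are given for the start and the end, as too few were checked. C8-H4a is 1.67 Å at the top of the barrier, while Fe4-H4a reads 1.65 Å at the top of the barrier. At the top of the barrier O6-C8 is 1.25 Å. O6···H5 is 1.78 Å at the top of the barrier, and at the top of the barrier N5-H5 comes to 1.03 Å. Fe4-N5 stands at 2.07 Å at the top of the barrier, and Fe4-P7 is 2.20 Å at the top of the barrier. At the top of the barrier Fe4-P3 measures 2.22 Å, and Fe4-H4b comes to 1.54 Å at the top of the barrier. And in the final form? At the end H4a still bridges to Fe4, though no bond is drawn. At the end H5 is still on N5 and holds O6, and the two ions lie together as a pair. That leaves the energies. OrbMol v2 aims to copy ωB97M-V/def2-TZVPD, and a small network taught at this level on similar steps corrected the electronic energies. All three points were computed with paired spins, as a singlet. Barriers count from the starting form, as gas-phase electronic energy. The crossing costs you a barrier of 3.7 kcal/mol. Only one starting arrangement and conformer of the partners was followed. The step ends 2.2 kcal/mol below its start, and the final form faces an activation barrier of 5.9 kcal/mol for the way back. Zero-point energy is missing from the electronic energies, while a hydrogen moves in this step. The earlier and later steps of the cycle were not calculated.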